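The forecaster saw only the drawn structures, the list of bonds that change, and the level and medium of the calculation; no energy, length or bond order was at hand. The reactant `O=[C:3]1[CH:8]=[N:2][CH2:4]1` is a ring of four atoms: the carbonyl carbon C3, the imine carbon C8, the nitrogen N2 and the methylene carbon C4, which closes the ring back onto C3. The product `C=NC=C=O` is an open chain. In the labelled reaction `O=[C:3]1[CH:8]=[N:2][CH2:4]1>>O=[C:3]=[CH:8][N:2]=[CH2:4]` the bond C4-C3 breaks. C3-C8 rises to a double bond, C8-N2 drops to a single bond, and C4-N2 rises to a double bond. The four reacting atoms are the ring atoms themselves.

The forecaster reasoned that the step is a thermal electrocyclic opening of the ring. It reasoned that relief of the small ring and new conjugation in the chain should push the reaction forward. Against this, the forecaster held that stretching a ring carbon-carbon single bond should cost energy, and that the electrons would have to reorganize along with the stretch. For the barrier the forecaster thought of the all-carbon analogue of the ring and expected nitrogen to alter its value only slightly. The nitrogen lone pair might help at the transition state, it thought, while the imine might give back part of that help. For the geometry the forecaster assumed that such openings would be fairly synchronous. The breaking bond was expected to be stretched, with the twist of the methylene end partly complete. The forecaster judged that the transition state should lie midway along the coordinate.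

The geometry comes before the energies. The calculation gives a C4-C3 distance of 1.56 Å at the reactant end of the path and a C4-C3 distance of 2.12 Å at the transition state. For what follows, charges are IAO charges and bond orders are Wiberg bond orders in the IAO basis, at B3LYP-D3(BJ)/def2-SVP. At the saddle point the calculation finds a bond order of 0.45 for C4-C3 at the transition state, and C4-C3 has covered 56% of the way to its product bond order. The other three ring bonds appear there with a bond order of 1.22 for C3-C8, a bond order of 1.57 for C8-N2 and a bond order of 1.34 for C4-N2. The charges on the two atoms that part are C3 with a charge of 0.35 e at the reactant end of the path and C4 with a charge of -0.20 e. The calculation then gives C3 with a charge of 0.32 e at the transition state and C4 with a charge of -0.24 e. As for the course of the opening, the path runs in one stage.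

The question of height remains. By convention, energies are given in electronic energy at M06-2X/def2-TZVP//B3LYP-D3(BJ)/def2-SVP in the gas phase, unless something else is named, and a barrier is counted from the minimum at the reactant end of the path. The calculation gives a barrier of 32.3 kcal/mol in electronic energy above the minimum at the reactant end of the path at M06-2X/def2-TZVP//B3LYP-D3(BJ)/def2-SVP in the gas phase. Between ring and chain it gives a reaction energy of 0.2 kcal/mol in electronic energy between the minima at the two ends of the path at M06-2X/def2-TZVP//B3LYP-D3(BJ)/def2-SVP in the gas phase.

The verdicts go item by item. On the height of the climb, the blind forecast of 30.0 kcal/mol for the barrier in electronic energy above the minimum at the reactant end of the path at M06-2X/def2-TZVP//B3LYP-D3(BJ)/def2-SVP in the gas phase came out 2.3 kcal/mol too low. On the breaking bond, the blind forecast of 2.05 Å for C4-C3 at the transition state came out 0.07 Å too short, which counts as a hit. On the place of the saddle point along the path, the blind forecast that the transition state would be central holds: this is a central transition state.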